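Look at the reaction as drawn: `CC(C)/[CH:1]=[S+:2]/[O-:3].c1coc([C:4]#[CH:9])c1>>CC(C)[C@H:1]1[S:2][O:3][C:4](c2ccco2)=[CH:9]1`. What sits on the reacting atoms? C1 carries an isopropyl group and one hydrogen. S2 stands between C1 and O3. On the alkyne, C4 bears the furan ring and C9 bears only a hydrogen.

As drawn, from left to right, this step is a 1,3-dipolar cycloaddition of a sulfine (a thiocarbonyl oxide) to an alkyne.

Which bonds change? Two new bonds form, C1-C9 and O3-C4, and they close a ring of five atoms. C1-S2 drops to a single bond, and C9-C4 drops to a double bond.

What would you have expected from the structures alone? The forecaster reasoned that the weak carbon-sulfur pi bond made the sulfine a reactive dipole. It reasoned that the conjugating furan ring made the alkyne a decent partner. The forecaster expected a step that releases energy, with two strong sigma bonds replacing a weak carbon-sulfur pi bond and one alkyne pi bond. It expected the weak sulfur-oxygen single bond of the product to hold back some of the gain.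

Now for the calculation. Unless something else is named, an energy here is an electronic energy at ωB97M-V/def2-TZVP on geometries from B3LYP-D3(BJ)/def2-SVP in the gas phase, and a barrier is counted from the separated molecules. How high is the saddle point? The calculation gives a 20.9 kcal/mol barrier in electronic energy above the separated molecules at ωB97M-V/def2-TZVP//B3LYP-D3(BJ)/def2-SVP in the gas phase. The blind forecast of 19.0 kcal/mol for the barrier in electronic energy above the separated molecules at ωB97M-V/def2-TZVP//B3LYP-D3(BJ)/def2-SVP in the gas phase lies 1.9 kcal/mol under the calculated value and counts as a hit.

What do the other kinds of energy say? Next in line is a 21.6 kcal/mol barrier in electronic energy with zero-point energy above the separated molecules at ωB97M-V/def2-TZVP//B3LYP-D3(BJ)/def2-SVP in the gas phase. Then you meet a 21.4 kcal/mol barrier in enthalpy above the separated molecules at ωB97M-V/def2-TZVP//B3LYP-D3(BJ)/def2-SVP in the gas phase. What enters the rate of a step is the work it takes, at fixed temperature and pressure, to bring the reactants to the saddle point. The calculation puts the first such number at a 33.6 kcal/mol barrier in free energy (harmonic, 1 atm) above the separated molecules at ωB97M-V/def2-TZVP//B3LYP-D3(BJ)/def2-SVP in the gas phase. Switch the standard state and you have a 31.7 kcal/mol barrier in free energy (harmonic, 1 M) above the separated molecules at ωB97M-V/def2-TZVP//B3LYP-D3(BJ)/def2-SVP in the gas phase. Treat the low modes differently and you have a 35.0 kcal/mol barrier in free energy (low modes after Grimme, 1 atm) above the separated molecules at ωB97M-V/def2-TZVP//B3LYP-D3(BJ)/def2-SVP in the gas phase. Switch the standard state on that one too, and the barrier stands at a 33.1 kcal/mol barrier in free energy (low modes after Grimme, 1 M) above the separated molecules at ωB97M-V/def2-TZVP//B3LYP-D3(BJ)/def2-SVP in the gas phase.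

From where do you count? A second zero is on offer. Here you find a 26.6 kcal/mol barrier in electronic energy above the complex of the two partners at ωB97M-V/def2-TZVP//B3LYP-D3(BJ)/def2-SVP in the gas phase. Its free-energy counterpart is a 27.7 kcal/mol barrier in free energy (low modes after Grimme, 1 M) above the complex of the two partners at ωB97M-V/def2-TZVP//B3LYP-D3(BJ)/def2-SVP in the gas phase. How far apart do the two zeros lie? Counted from the complex of the two partners the barrier in electronic energy at B3LYP-D3(BJ)/def2-SVP in the gas phase is 8.3 kcal/mol higher than counted from the separated molecules. Keep basis-set superposition in mind: with a double-zeta basis, partners that sit close use each other's basis functions, so the complex and the saddle point both come out a few kcal/mol too low relative to the separated molecules.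

Where does the step lead? The path has a -47.6 kcal/mol reaction energy in electronic energy between the minima at the two ends of the path at ωB97M-V/def2-TZVP//B3LYP-D3(BJ)/def2-SVP in the gas phase. You also find a -57.0 kcal/mol reaction energy in electronic energy between the minima at the two ends of the path at B3LYP-D3(BJ)/def2-SVP in the gas phase. Finally comes a -55.5 kcal/mol reaction energy in electronic energy between the separate, relaxed molecules of the two sides at ωB97M-V/def2-TZVP//B3LYP-D3(BJ)/def2-SVP in the gas phase. The blind forecast of -36.0 kcal/mol for the reaction energy in electronic energy between the separate, relaxed molecules of the two sides at ωB97M-V/def2-TZVP//B3LYP-D3(BJ)/def2-SVP in the gas phase lies 19.5 kcal/mol over the calculated value.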